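Let us begin with the drawing in front of you: `C[C:4]#[N+:3][CH-:9]/[CH:6]=[C:7](/Cl)[CH3:2]>>C/[CH:4]=[N:3]/[CH:9]=[CH:6]\[C:7](Cl)=[CH2:2]`. On the left, look at the two ends of the chain. C4 carries a methyl group and is triple-bonded to N3, which bears the formal positive charge. N3 is joined to C9, which bears the formal negative charge. From C9 the chain runs on to C6, and C6 is double-bonded to C7. C7 carries a chlorine atom and a methyl group, whose carbon is C2, and H2 is one of the hydrogens on that carbon. On the right, the formal charges are gone, C4 bears the former H2, and C2 has become a methylene end.

The step drawn here, read from left to right, is a [1,6] shift of hydrogen from a methyl group, cis to the dipole on the far carbon of the vinyl group, to the nitrile carbon of a C-vinyl nitrile ylide, giving a 2-azatriene.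

What must change? H2-C2 breaks and H2-C4 forms. C2-C7 rises to a double bond, C7-C6 drops to a single bond, C6-C9 rises to a double bond, and N3-C4 drops from a triple to a double bond. So the atoms C2, C7, C6, C9, N3 and C4 all take part, although the hydrogen moves between the two ends alone.

Now three questions for you. How high is the saddle point between these two structures? From which point do you count it? And what happens to the number when you keep the geometries and change the level?

Before any number, fix the convention: unless something else is named, an energy here is an electronic energy at ωB97M-V/def2-TZVP on geometries from B3LYP-D3(BJ)/def2-SVP in the gas phase and a barrier is counted from the reactant at its lowest located minimum. For this step the calculation finds a barrier of 14.8 kcal/mol at ωB97M-V/def2-TZVP//B3LYP-D3(BJ)/def2-SVP in the gas phase, in electronic energy, above the reactant at its lowest located minimum.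

Where else can the count start? The path has a minimum at its reactant end, and that is a starting point of its own. Counted from that point, the same saddle point stands at a barrier of 13.2 kcal/mol at ωB97M-V/def2-TZVP//B3LYP-D3(BJ)/def2-SVP in the gas phase, in electronic energy, above the minimum at the reactant end of the path.

On to the level of theory. Level after level on the same structures (the saddle point and the minima on both sides, from B3LYP-D3(BJ)/def2-SVP), the barrier in electronic energy above the reactant at its lowest located minimum in the gas phase reads 12.8 kcal/mol at B3LYP-D3(BJ)/def2-SVP, 14.3 kcal/mol at M06-2X/6-31G(d), 11.3 kcal/mol at PBE0-D3(BJ)/def2-SVP, 13.1 kcal/mol at ωB97X-D/def2-SVP and 14.8 kcal/mol at ωB97M-V/def2-TZVP.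

Now take each level against the one that produced the geometries. Set against B3LYP-D3(BJ)/def2-SVP, M06-2X/6-31G(d)//B3LYP-D3(BJ)/def2-SVP raises the barrier, counted from the reactant at its lowest located minimum, by 1.5 kcal/mol; both barriers are in electronic energy in the gas phase. Next comes the second comparison: set against B3LYP-D3(BJ)/def2-SVP, PBE0-D3(BJ)/def2-SVP//B3LYP-D3(BJ)/def2-SVP lowers the barrier, counted from the reactant at its lowest located minimum, by 1.5 kcal/mol; both barriers are in electronic energy in the gas phase. The third one goes like this: set against B3LYP-D3(BJ)/def2-SVP, ωB97X-D/def2-SVP//B3LYP-D3(BJ)/def2-SVP moves the barrier, counted from the reactant at its lowest located minimum, by 0.3 kcal/mol: the two values count as about the same; both barriers are in electronic energy in the gas phase.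

And where does the step lead? Look again at the uncharged product on the right.

The step has a -16.6 kcal/mol reaction energy at B3LYP-D3(BJ)/def2-SVP in the gas phase, in electronic energy, between the minima at the two ends of the path.

The step has a -23.3 kcal/mol reaction energy at ωB97M-V/def2-TZVP//B3LYP-D3(BJ)/def2-SVP in the gas phase, in electronic energy, between the minima at the two ends of the path.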